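Which bonds change in the reaction `O=[C:2]=[CH:1]Cl.CCOC[CH:9]=[O:5]>>CCOC[C@@H:9]1[C@@H:1](Cl)[C:2](=O)[O:5]1`, and what sits at the atoms that carry them? C1 of the ketene `O=[C:2]=[CH:1]Cl` bears a chlorine and a hydrogen, and its neighbour C2 is the central carbon of the ketene, doubly bonded to C1 and to the ketene oxygen. C9 of the aldehyde `CCOC[CH:9]=[O:5]` bears a hydrogen and a methylene group, and that methylene carries an ethoxy group; O5 is the carbonyl oxygen on C9. The step drawn here, read from left to right, is a [2+2] cycloaddition of a ketene with a carbonyl compound to a beta-lactone. The product `CCOC[C@@H:9]1[C@@H:1](Cl)[C:2](=O)[O:5]1` holds a four-membered ring of three carbons and one oxygen. Two bonds form: C1-C9 joins the chlorine-bearing carbon of the ketene to the former aldehyde carbon, and C2-O5 joins the central ketene carbon to the former aldehyde oxygen. C1-C2 drops to a single bond, and C9-O5 drops to a single bond. O5 changes from a carbonyl oxygen to the ester oxygen of the lactone. C1 and C9 are stereocentres in the product, each drawn with a defined configuration.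

The comparison is of electronic energies in the gas phase; reaction energies are differences between the separate, relaxed molecules of the two sides; one set of geometries, optimised at B3LYP-D3(BJ)/def2-SVP, serves both levels. At B3LYP/def2-SVP this step's reaction energy is -34.3 kcal/mol; at B3LYP-D3(BJ)/def2-SVP it is -39.6 kcal/mol: a shift of -5.3 kcal/mol. Within the class, over 383 counted steps, the median shift is -5.6 kcal/mol, with eight of ten between -7.2 kcal/mol and -4.3 kcal/mol; this step is among those counted and lies inside that span. On a further step of the class, take 5.6 kcal/mol off the value at B3LYP/def2-SVP, and the result estimates that step's reaction energy at B3LYP-D3(BJ)/def2-SVP; 1.6 kcal/mol is the margin (how far that span reaches from its median); it is the shift's spread that the margin measures: how near either level comes to the true value is another matter. On this step: -34.3 kcal/mol less 5.6 kcal/mol gives -39.9 kcal/mol, where B3LYP-D3(BJ)/def2-SVP gives -39.6 kcal/mol, a gap of 0.3 kcal/mol, inside the margin.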